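`O=[N+]([O-])c1ccc(-[c:2]2[o:3][c:7](=O)[s:9][n:1]2)o1`

Trust nothing until the atoms have been counted. Two bonds have to break, C2-O3 and S9-C7, and no bond has to be made between atoms that start apart: `O=[N+]([O-])c1ccc(-[c:2]2[o:3][c:7](=O)[s:9][n:1]2)o1>>O=[C:7]=[O:3].O=[N+]([O-])c1ccc([C:2]#[N+:1][S-:9])o1`. Check that against the left side. The reactant `O=[c:7]1[o:3][c:2](-c2ccc([N+](=O)[O-])o2)[n:1][s:9]1` holds a central ring of five members, and a furan ring with a nitro group hangs on it. Walk round the central ring by its labels: C2 is joined to O3 and to N1, C7 is joined to O3 and to S9, and S9 is joined to N1. C7 also carries the carbonyl oxygen, and C2 carries the furan ring. Now check the right side. C7, O3 and the carbonyl oxygen make up `O=[C:7]=[O:3]`. The other molecule, `O=[N+]([O-])c1ccc([C:2]#[N+:1][S-:9])o1`, keeps the furan ring on C2 and shows C2 and N1 joined by a triple bond, with N1 joined to S9, a positive formal charge on N1 and a negative one on S9. Cut C2-O3 and S9-C7 and two molecules are left, so the drawing is at least honest in its bookkeeping. The step drawn here, read from left to right, is a loss of carbon dioxide from a 1,3,4-oxathiazol-2-one to a nitrile sulfide.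

A drawing carries no energies, and a sceptic wants the terms of any number made plain: what follows is electronic energy at B3LYP-D3(BJ)/def2-SVP in the gas phase wherever nothing else is named, with each barrier counted from the minimum at the reactant end of the path. The bond orders are of Wiberg's kind, in the IAO basis.

How long are C2-O3 and S9-C7 at the foot of the climb? 1% into the stretch of the path in which the bonds change, the electronic energy at B3LYP-D3(BJ)/def2-SVP in the gas phase stands at 5.5 kcal/mol above the minimum at the reactant end of the path; C2-O3 is 1.42 Å long (bond order 0.98), S9-C7 is 1.87 Å long (0.96).

Where does the transition state for breaking C2-O3 and S9-C7 lie? The transition state comes at 52% of the stretch of the path in which the bonds change.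

How high does it stand above the ring with C2-O3 and S9-C7 intact? Here the path shows a barrier in electronic energy above the minimum at the reactant end of the path at B3LYP-D3(BJ)/def2-SVP in the gas phase that comes to 36.3 kcal/mol. Beside it stands a barrier in electronic energy above the minimum at the reactant end of the path at ωB97M-V/def2-TZVP//B3LYP-D3(BJ)/def2-SVP in the gas phase that comes to 45.5 kcal/mol.

How far have C2-O3 and S9-C7 changed at that saddle point? The two breaking bonds have made 63% of their change in bond order at the transition state, on average: by that measure (under 40% early, over 60% late) it is late; where it lies on the way, in per cent of the stretch, is another measure.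

What remains of C2-O3 and S9-C7 beyond the saddle? 97% into the stretch of the path in which the bonds change, the electronic energy at B3LYP-D3(BJ)/def2-SVP in the gas phase stands at 21.2 kcal/mol above the minimum at the reactant end of the path; C2-O3 is 2.40 Å long (bond order 0.03), S9-C7 is 2.70 Å long (0.10). At 97% of that stretch the path is not yet at its end: the energy there lies 14.0 kcal/mol above the minimum at the product end of the path. The calculation gives a reaction energy of 7.2 kcal/mol in electronic energy between the minima at the two ends of the path at B3LYP-D3(BJ)/def2-SVP in the gas phase. This step's reaction energy is better taken from ωB97M-V/def2-TZVP, which on the same geometries gives +18.5 kcal/mol.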